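`CC(C)(C)/[CH:2]=[CH:6]/[CH2:1][N:3]=[N+:7]=[N-:5]`

Begin with what is drawn, and trust only that. A tert-butyl group sits on C2, one of the two alkene carbons. C6 is the other alkene carbon, and it joins C2 to C1, a methylene carbon that carries the azide through N3. The azide chain runs N3, N7, N5, which leaves N5 as its free terminal nitrogen. The reaction as drawn is `CC(C)(C)/[CH:2]=[CH:6]/[CH2:1][N:3]=[N+:7]=[N-:5]>>CC(C)(C)[C@@H:2]([CH:6]=[CH2:1])[N:5]=[N+:7]=[N-:3]`. As drawn, from left to right, this step is a [3,3]-sigmatropic shift of an allylic azide (Winstein rearrangement). Comparing the two sides, N5-C2 forms and N3-C1 breaks, while C1-C6 rises to a double bond and C6-C2 drops to a single bond. The tert-butyl group and the azide end up on the same carbon, C2.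

What has to be known before anyone quotes a barrier for this shift? Which kind of energy is meant? Counted from where? How far does the number travel when either choice changes? A barrier means nothing until its terms are fixed. Unless something else is named, an energy here is an electronic energy at ωB97M-V/def2-TZVP on geometries from B3LYP-D3(BJ)/def2-SVP in the gas phase, and a barrier is counted from the reactant at its lowest located minimum.

So how high is the saddle point on those terms? The step carries a 26.3 kcal/mol barrier in electronic energy above the reactant at its lowest located minimum at ωB97M-V/def2-TZVP//B3LYP-D3(BJ)/def2-SVP in the gas phase. A sceptic asks next what the first correction does to that figure. With that correction in place, the calculation arrives at a 25.1 kcal/mol barrier in electronic energy with zero-point energy above the reactant at its lowest located minimum at ωB97M-V/def2-TZVP//B3LYP-D3(BJ)/def2-SVP in the gas phase. How big is the correction taken by itself? Going from electronic energy to electronic energy with zero-point energy at B3LYP-D3(BJ)/def2-SVP in the gas phase lowers the barrier, counted from the reactant at its lowest located minimum, by 1.2 kcal/mol.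

Enthalpy is the next kind to test. The enthalpy of activation is the difference in enthalpy between the saddle point and the reactant at constant pressure. For this shift that quantity comes to a 24.6 kcal/mol barrier in enthalpy above the reactant at its lowest located minimum at ωB97M-V/def2-TZVP//B3LYP-D3(BJ)/def2-SVP in the gas phase. And the correction alone? Going from electronic energy to enthalpy at B3LYP-D3(BJ)/def2-SVP in the gas phase lowers the barrier, counted from the reactant at its lowest located minimum, by 1.7 kcal/mol.

What about free energy? The harmonic treatment brings a 26.8 kcal/mol barrier in free energy (harmonic, 1 atm) above the reactant at its lowest located minimum at ωB97M-V/def2-TZVP//B3LYP-D3(BJ)/def2-SVP in the gas phase. Going from electronic energy to free energy (harmonic, 1 atm) at B3LYP-D3(BJ)/def2-SVP in the gas phase moves the barrier, counted from the reactant at its lowest located minimum, by 0.5 kcal/mol, which counts as about the same. Does the handling of the low modes move this figure? Treated that way, the step has a 26.0 kcal/mol barrier in free energy (low modes after Grimme, 1 atm) above the reactant at its lowest located minimum at ωB97M-V/def2-TZVP//B3LYP-D3(BJ)/def2-SVP in the gas phase. One choice remains open here, the standard state. The harmonic figure on the other standard state is a 26.8 kcal/mol barrier in free energy (harmonic, 1 M) above the reactant at its lowest located minimum at ωB97M-V/def2-TZVP//B3LYP-D3(BJ)/def2-SVP in the gas phase. With the low modes treated, the same change of standard state brings a 26.0 kcal/mol barrier in free energy (low modes after Grimme, 1 M) above the reactant at its lowest located minimum at ωB97M-V/def2-TZVP//B3LYP-D3(BJ)/def2-SVP in the gas phase.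

Now the starting point of the count. Every figure so far starts from the reactant at its lowest located minimum, yet the path has a minimum of its own at the reactant end. Counting from that point, the step shows a 26.3 kcal/mol barrier in electronic energy above the minimum at the reactant end of the path at ωB97M-V/def2-TZVP//B3LYP-D3(BJ)/def2-SVP in the gas phase.

Where does the step lead? The calculation finds a 0.0 kcal/mol reaction energy in electronic energy between the minima at the two ends of the path at B3LYP-D3(BJ)/def2-SVP in the gas phase. The path ends with a -0.3 kcal/mol reaction energy in electronic energy between the minima at the two ends of the path at ωB97M-V/def2-TZVP//B3LYP-D3(BJ)/def2-SVP in the gas phase.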